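Six reacting atoms make up the ring in which the bonds change, a chair at the saddle point of the reaction `CO[B:1](OC)[CH2:7][CH:9]=[CH2:8].FC(F)C[CH:6]=[O:3]>>CO[B:1](OC)[O:3][C@@H:6](CC(F)F)[CH2:8][CH:9]=[CH2:7]`. Its members, read around the ring, are B1, C7, C9, C8, C6 and O3. The step drawn here, read from left to right, is an allylboration of an aldehyde. The boron partner, `[CH2:8]=[CH:9][CH2:7][B:1](OC)OC`, has three groups on B1: two methoxy groups and an allyl group joined through the methylene carbon C7. The allyl chain continues from C7 to the methine carbon C9, and a double bond joins C9 to the terminal methylene carbon C8. The aldehyde, `[O:3]=[CH:6]CC(F)F`, carries its carbonyl group at C6, with O3 doubly bonded to that carbon and one hydrogen on it. The remaining substituent on C6 is a methylene group, and that methylene bears a difluoromethyl group, which places both fluorines on the carbon two bonds away from C6. Two new bonds link the molecules: C8-C6 forms, joining the terminal carbon of the allyl chain to the carbonyl carbon, and B1-O3 forms, joining boron to the carbonyl oxygen. One bond breaks: C7-B1 is lost, and the allyl chain parts from boron at the end opposite to C8. Three further bonds change order in the same step: C9-C7 rises to a double bond, C8-C9 drops to a single bond, and O3-C6 drops to a single bond. The allyl chain is transposed. In the reactant, boron sits on C7 and the double bond lies between C9 and C8; in the product, `[CH2:7]=[CH:9][CH2:8][C@H:6](CC(F)F)[O:3][B:1](OC)OC`, the chain is attached to C6 through C8, and C7 is the terminal methylene carbon of the double bond. The two methoxy groups stay on B1, and its third substituent is now O3, so boron carries three oxygens and no carbon. C6 has four different substituents in the product: hydrogen, O3, C8 and the methylene bearing the difluoromethyl group. The product is drawn with one configuration at that carbon. The reactants hold one carbon-carbon double bond and one carbon-oxygen double bond, and the product holds one carbon-carbon double bond alone. A bond's progress is the share made of its change in Wiberg bond order from end to end of the path; the energies, electronic, in the gas phase, at B3LYP-D3(BJ)/def2-SVP, count from the complex of the two partners. 12.4 kcal/mol up to the saddle point, -34.9 kcal/mol from end to end of the path. The saddle point has C8-C6 at 2.36 Å (bond order 0.24), B1-O3 at 1.65 Å (bond order 0.58) and C7-B1 at 1.70 Å (bond order 0.73). On the mean the three forming and breaking bonds have come 33% of their way at the saddle point; the 67 steps of its class computed alike show a median of 38%, eight of ten between 29% and 45%: this step lies inside that span. These steps split at their median reaction energy, -36.4 kcal/mol: the more downhill half has its saddle points at a median of 34%, the other half at 43%: in this class the bonds have come less far at the saddle points of the more downhill steps; this step is of the less downhill half. Three classes computed alike, in the order of their median reaction energies, each with that median and with the median of how far the bonds have come at its saddle points: this step's own class, 67 steps: -36.4 kcal/mol, 38%; 37 steps of the kind a transfer of two hydrogens from formic acid to an imine, drawn as one step: -17.3 kcal/mol, 50%; 284 steps of the kind a four-electron ring opening of a 1-azetine: -6.2 kcal/mol, 46%. Eight of ten or more of the steps of this step's class keep within 9 points of its median; allow for as much on a next step of the class; less far the more downhill that next step is.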